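You keep quoting "the barrier" of this rearrangement, but how can one saddle point carry several different numbers?

Let us begin with the step as drawn: `CC(C)[S@@:1](=O)[O:9][CH2:8][C:5](Cl)=[CH2:4]>>CC(C)[S:1](=O)([CH2:4][C:5](Cl)=[CH2:8])=[O:9]`. On the left, S1 carries an isopropyl group, a doubly bonded oxygen and O9. O9 is bonded to the methylene carbon C8, and C8 is bonded to C5. C5 bears the chlorine and is doubly bonded to the terminal methylene carbon C4. As drawn, from left to right, this step is a [2,3] rearrangement of an allyl sulfinate to an allyl sulfone.

Now compare the two sides. The new bond C4-S1 forms, and C8-O9 breaks. C5-C8 rises to a double bond, C4-C5 drops to a single bond, and O9-S1 rises to a double bond. At the transition state the reacting atoms form a ring of five atoms.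

That gives us the questions to ask. How high does the saddle point stand above the sulfinate? How far does that figure move when the energies are evaluated by another method on the same structures? And how far does it move when a continuum surrounds the molecule?

A barrier means something only with its conventions attached, so we fix those now: here the level is ωB97M-V/def2-TZVP//B3LYP-D3(BJ)/def2-SVP in the gas phase, energies are told in electronic energy and a barrier is measured from the reactant at its lowest located minimum, save where something else is named. On that footing, the calculation places the saddle point at a barrier that comes to 36.4 kcal/mol in electronic energy above the reactant at its lowest located minimum at ωB97M-V/def2-TZVP//B3LYP-D3(BJ)/def2-SVP in the gas phase.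

Next, keep the structures and change the method. Level after level on the same structures (the saddle point and the minima on both sides, from B3LYP-D3(BJ)/def2-SVP), the barrier in electronic energy above the reactant at its lowest located minimum in the gas phase reads 34.9 kcal/mol at B3LYP-D3(BJ)/def2-SVP, 37.6 kcal/mol at M06-2X/def2-TZVP, 38.7 kcal/mol at ωB97X-D/6-311+G(d,p) and 36.4 kcal/mol at ωB97M-V/def2-TZVP.

It helps to read two of those entries against the method that built the geometry. Going from B3LYP-D3(BJ)/def2-SVP to M06-2X/def2-TZVP//B3LYP-D3(BJ)/def2-SVP, in electronic energy in the gas phase, raises the barrier, counted from the reactant at its lowest located minimum, by 2.7 kcal/mol. The second comparison has the same starting point: going from B3LYP-D3(BJ)/def2-SVP to ωB97X-D/6-311+G(d,p)//B3LYP-D3(BJ)/def2-SVP, in electronic energy in the gas phase, raises the barrier, counted from the reactant at its lowest located minimum, by 3.8 kcal/mol.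

The medium comes last, with one solvent under two continuum models and then a second solvent under the same two. To start, at B3LYP-D3(BJ)/def2-SVP, in electronic energy, a conductor-like polarizable continuum model of acetonitrile in place of the gas phase lowers the barrier, counted from the reactant at its lowest located minimum, by 2.0 kcal/mol. With the other model, at B3LYP-D3(BJ)/def2-SVP, in electronic energy, the SMD (solvation model based on density) continuum model of acetonitrile in place of the gas phase lowers the barrier, counted from the reactant at its lowest located minimum, by 1.7 kcal/mol. Turning to the second solvent, at B3LYP-D3(BJ)/def2-SVP, in electronic energy, a conductor-like polarizable continuum model of toluene in place of the gas phase lowers the barrier, counted from the reactant at its lowest located minimum, by 1.1 kcal/mol. Its other model completes the set: at B3LYP-D3(BJ)/def2-SVP, in electronic energy, the SMD (solvation model based on density) continuum model of toluene in place of the gas phase moves the barrier, counted from the reactant at its lowest located minimum, by 0.7 kcal/mol: the two values count as about the same.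

Where does the step lead? The path closes with a 2.6 kcal/mol reaction energy in electronic energy between the minima at the two ends of the path at B3LYP-D3(BJ)/def2-SVP in the gas phase. The sulfone comes out with a -10.0 kcal/mol reaction energy in electronic energy between the minima at the two ends of the path at ωB97M-V/def2-TZVP//B3LYP-D3(BJ)/def2-SVP in the gas phase.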